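`C[C:6](O)=[O:7].O[CH:3]=[CH2:1]`

Four atoms make up the ring in which everything happens here: C6 and O7 of the carbonyl group of acetic acid, `C[C:6](O)=[O:7]`, and C3 and C1 of the double bond of vinyl alcohol, `O[CH:3]=[CH2:1]`. Written out, the reaction is `C[C:6](O)=[O:7].O[CH:3]=[CH2:1]>>C[C:6]1(O)[O:7][CH2:1][CH:3]1O`. C6 carries a methyl group and a hydroxyl group, and both stay on it throughout. C3 carries the hydroxyl group of the enol, and C1 is the plain methylene end.

Reading the drawn structures is simple. C6-C3 forms, and O7-C1 forms. C6-O7 drops to a single bond, and C3-C1 drops to a single bond. The product, `CC1(O)OCC1O`, is a four-membered ring with one oxygen in it, and no atom leaves or changes its place otherwise.

What the drawing leaves open is what I want to know as somebody who makes molecules. How high is the barrier for joining these two partners in this way? Where on the path does the transition state lie? How far apart are the atoms of the two new bonds at the start of the stretch in which the bonds change, and how far apart at its end? And do the bond changes come in one go or in separate stages?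

Two conventions are needed to follow the path. For the energies, the level is B3LYP-D3(BJ)/def2-SVP in the gas phase and the energies are given in electronic energy, unless something else is named; a barrier is counted from the complex of the two partners. For the bonds, the bond orders are of Wiberg's kind, in the IAO basis.

I start at the reactant end and look at the two gaps across the ring, carbon to carbon and oxygen to carbon. In the calculation, at 2% of the stretch of the path in which the bonds change the electronic energy at B3LYP-D3(BJ)/def2-SVP in the gas phase is 49.4 kcal/mol above the complex of the two partners, with C6-C3 at 2.25 Å (bond order 0.06), O7-C1 at 2.14 Å (0.04).

The next thing to look for is the top of the path. According to the computed path, the transition state lies at 36% of the stretch of the path in which the bonds change. The same two gaps are worth reading there again: at 36% of the stretch of the path in which the bonds change the electronic energy at B3LYP-D3(BJ)/def2-SVP in the gas phase is 75.5 kcal/mol above the complex of the two partners, with C6-C3 at 2.02 Å (bond order 0.40), O7-C1 at 1.97 Å (0.36). As for the character of this saddle point, judged by how far the bond changes have come, the transition state is central.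

That height is the barrier of the step, and the optimised structures yield a 75.5 kcal/mol barrier in electronic energy above the complex of the two partners at B3LYP-D3(BJ)/def2-SVP in the gas phase. Energies from a second method on the same geometries yield a 75.7 kcal/mol barrier in electronic energy above the complex of the two partners at ωB97M-V/def2-TZVP//B3LYP-D3(BJ)/def2-SVP in the gas phase.

Beyond the top, the question is where each new bond passes its midpoint. For the carbon-carbon bond, C6-C3 is half changed at 40% of the stretch of the path in which the bonds change. For the oxygen-carbon bond, O7-C1 is half changed at 42% of that stretch. On the question of stages, along the path the bonds change in one stage.

What remains is the product end of the stretch, where the ring of the product is to be looked at, with its two new bonds and the energy that goes with them. There, at 100% of the stretch of the path in which the bonds change the electronic energy at B3LYP-D3(BJ)/def2-SVP in the gas phase is 28.1 kcal/mol above the complex of the two partners, with C6-C3 at 1.66 Å (bond order 0.87), O7-C1 at 1.58 Å (0.91).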